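Read from the drawing `CC(C)(C)[C:9]#[CH:3].C[S:6][OH:5]>>CC(C)(C)[C:9](=[CH2:3])[S@:6](C)=[O:5]`, a tert-butyl group sits on C9, one end of the C3-C9 triple bond, and C9 carries no hydrogen. The other end, C3, carries one hydrogen of its own and no other group, which makes this molecule a terminal alkyne. Its partner is methanesulfenic acid: a methyl group sits on S6, S6 is joined to O5, and O5 carries the hydrogen H5. In this single step, H5 passes from oxygen to carbon: O5-H5 breaks and C3-H5 forms. In the same step, sulfur attaches to the substituted alkyne carbon: C9-S6 forms, and C3-C9 drops to a double bond. In the product, C9 bears sulfur as its new substituent, C3 is a methylene end that holds the former H5, and S6, a stereocentre as drawn, has a double bond to O5.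

We have computed 38 reactions of this reaction's class ourselves and counted them into a card (a summary in numbers, counted over reactions of one class); as drawn, each of them is a syn addition of a sulfenic acid to an alkyne over five centres, giving the vinyl sulfoxide; they all pair ethyne or a terminal alkyne with methanesulfenic acid or another sulfenic acid; in all they have 5 to 9 non-hydrogen atoms. The card's reactions differ from one another in the group on the triple bond and the group on the sulfur of a sulfenic acid. Electronic energies throughout, at ωB97M-V/def2-TZVP//B3LYP-D3(BJ)/def2-SVP in the gas phase; barriers are measured from the separated molecules. The card's barriers have a median of 13.2 kcal/mol; eight of ten lie between 8.6 kcal/mol and 15.7 kcal/mol. The card's test on itself: each member is left out in turn and given the median of the others; the mean absolute error is 1.9 kcal/mol, and 61% of the estimates lie within two kcal/mol. This reaction's own estimate, made without it, is 13.2 kcal/mol. This reaction's calculated barrier is 13.1 kcal/mol. That lies inside the span of the card's middle eight tenths. By 0.1 kcal/mol the estimate is too high: a miss smaller than the card's mean error, 1.9 kcal/mol. At the saddle point, in eight of ten of the card's reactions C3-H5 measures between 1.43 Å and 1.59 Å; the card's estimate is 1.46 Å, the calculated length 1.43 Å; in eight of ten of the card's reactions C9-S6 measures between 2.32 Å and 2.42 Å; the card's estimate is 2.38 Å, the calculated length 2.42 Å; in eight of ten of the card's reactions O5-H5 measures between 1.08 Å and 1.17 Å; the card's estimate is 1.15 Å, the calculated length 1.17 Å.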